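`C/[N+:9]([O-:6])=[CH:5]/C#N.CC[C:8](C)=[S:4]`

Five atoms make up the ring in which the bonds change: C5, N9 and O6 on one side, S4 and C8 on the other. The step as drawn is `C/[N+:9]([O-:6])=[CH:5]/C#N.CC[C:8](C)=[S:4]>>CC[C@@:8]1(C)[O:6][N:9](C)[C@H:5](C#N)[S:4]1`. The step drawn here, read from left to right, is a 1,3-dipolar cycloaddition of a nitrone to a thiocarbonyl group. In the nitrone, N9 carries a methyl group and a formal positive charge, O6 a formal negative charge, and C5, double-bonded to N9, holds a hydrogen and the cyano group. In the thiocarbonyl partner, C8 carries a methyl and an ethyl group and is double-bonded to S4. Two bonds form, C5-S4 and O6-C8. The ring that they close runs from C8 through O6, N9, C5 and S4 back to C8, and it has five members. C5-N9 drops to a single bond, and S4-C8 drops to a single bond. N9-O6 is drawn as a single bond on both sides, and the formal charges on N9 and O6 are absent from the drawn product. C8 and C5 each carry four different substituents in that ring, and the drawing fixes the configuration at both. The shape of the transition state is endo: the ethyl group on C8 points to the side of N9.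

The drawing leaves the energies open, and these come from the calculation. The level is B3LYP-D3(BJ)/def2-SVP in the gas phase, the energies are given in electronic energy and a barrier is counted from the complex of the two partners, unless something else is named. The bond orders are of Wiberg's kind, in the IAO basis. The atoms to watch along the path are those of C5-S4 and O6-C8. The point at 1% of the stretch of the path in which the bonds change has an electronic energy at B3LYP-D3(BJ)/def2-SVP in the gas phase of 2.2 kcal/mol above the complex of the two partners, with 2.97 Å for C5-S4 (bond order 0.05), 2.59 Å for O6-C8 (0.06). The path runs in one stage. Where does the transition state lie? The transition state is reached at 51% of the stretch of the path in which the bonds change. How high is the barrier? The calculation gives a barrier of 7.7 kcal/mol above the complex of the two partners, in electronic energy at B3LYP-D3(BJ)/def2-SVP in the gas phase. Beside it stands a barrier of 9.4 kcal/mol above the complex of the two partners, in electronic energy at ωB97M-V/def2-TZVP//B3LYP-D3(BJ)/def2-SVP in the gas phase. How far have the two forming bonds come at the transition state? The two forming bonds have made 37% of their change in bond order at the transition state, on average: by that measure (under 40% early, over 60% late) it is early; where it lies on the way, in per cent of the stretch, is another measure.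

Beyond the barrier, C5 and S4, O6 and C8 are again the atoms to look at. The point at 99% of the stretch of the path in which the bonds change has an electronic energy at B3LYP-D3(BJ)/def2-SVP in the gas phase of 9.5 kcal/mol below the complex of the two partners, with 1.98 Å for C5-S4 (bond order 0.84), 1.49 Å for O6-C8 (0.88). The path goes on beyond the point at 99% of that stretch: the energy there is still 2.6 kcal/mol above the minimum at the product end of the path. The step has a reaction energy of -12.1 kcal/mol between the minima at the two ends of the path, in electronic energy at B3LYP-D3(BJ)/def2-SVP in the gas phase.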